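As drawn, the step `C[C@@H:4]1[C:5](=O)[CH:2]=[C:9]1[N+](=O)[O-]>>C/[CH:4]=[C:9](\[N+](=O)[O-])[CH:2]=[C:5]=O` begins from a four-membered ring with two substituents on it: a methyl group on C4, a saturated carbon that bears one hydrogen and is a stereocentre, and a nitro group on C9, an alkene carbon. As drawn, from left to right, this step is an electrocyclic ring opening of a cyclobutenone to a vinylketene. The left-hand molecule is a cyclic ketone whose carbonyl carbon, C5, is bonded directly to C4, and the ring's carbon-carbon double bond lies between C2 and C9. The right-hand molecule is an open chain that ends in a ketene, with C5 as its central carbon. The C5-C4 bond breaks, and the ring is gone. C4-C9 rises to a double bond, C2-C9 drops to a single bond, and C5-C2 rises to a double bond. Across the C4-C9 double bond the methyl group stands cis to the nitro group, and the stereocentre at C4 is gone. The two reaction energies told here are taken between the minima at the two ends of the path, as the product side's energy less the reactant side's; throughout this class one molecule becomes another; energies, geometries and harmonic frequencies alike come from B3LYP-D3(BJ)/def2-SVP, gas phase. A correction of -1.1 kcal/mol leads from this step's reaction energy of -8.3 kcal/mol in electronic energy to -9.4 kcal/mol with zero-point energy. With the count of molecules unchanged no vibration is won from free motion or lost to it; each vibration holds zero-point energy even at absolute zero, and the correction comes from how stiff the vibrations are on either side. Whatever the class, over 550 computed steps in which one molecule becomes another, the largest with 23 non-hydrogen atoms, around a median of +0.3 kcal/mol, four in five of the corrections lie from -1.0 kcal/mol to +2.1 kcal/mol; for a step whose class is not counted, that gives: the electronic reaction energy as it stands, margin 1.8 kcal/mol. The 127 steps counted for this class have their median correction at -0.9 kcal/mol, and four in five of the corrections lie between -1.3 kcal/mol and -0.5 kcal/mol; the step told here stands inside that range. For a further step of the class: take 0.9 kcal/mol off its electronic reaction energy to obtain the one with zero-point energy; margin 0.4 kcal/mol, that range's farthest reach from its median; neither margin says how accurate a reaction energy is at this level: each measures the spread of the correction. Here the rule by the count of molecules leaves -8.3 kcal/mol as it stands, and the calculation gives -9.4 kcal/mol: a gap of 1.1 kcal/mol, inside that rule's margin of 1.8 kcal/mol. The class's rule, worked likewise: -8.3 kcal/mol less 0.9 kcal/mol gives -9.2 kcal/mol, 0.2 kcal/mol from the computed -9.4 kcal/mol, inside the class's margin of 0.4 kcal/mol; here the class's rule comes nearer.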